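`C=[CH2:7].C=[C:2](N)[NH2:5]`

Two amino groups and a methylene end sit on C2, and a methylene end and two hydrogens, one of them H7, sit on C7: `C=[CH2:7].C=[C:2](N)[NH2:5]>>C=[CH:7][C:2](=C)N.[NH3:5]`. A carbon-carbon bond forms, a hydrogen-nitrogen bond forms, a carbon-hydrogen bond breaks and a carbon-nitrogen bond breaks: this step and the other members of its class, steps that start from two molecules, taken from a public data set and computed anew, share this pattern of bonds. For the class it counts which bonds change and which of them share an atom, nothing else in the molecules; no member has more than 10 non-hydrogen atoms.

What are the two molecules? The one that holds C7 is ethene, `C=C`, and it carries hydrogen alone beside its carbon-carbon double bond. The one that holds C2 is a diaminoethene, `C=[C:2](N)[NH2:5]`, with both amino groups on the same carbon, C2. N5 is the nitrogen of one of these two amino groups, and the other amino group has no label.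

Which bonds change, and between which atoms? On the ethene side, C7-H7 breaks. On the diaminoethene side, C2-N5 breaks. Between the two molecules, N5-H7 forms and C2-C7 forms. At the saddle point the reacting atoms form a ring of four atoms.

What comes out? N5 with its new hydrogen H7 is ammonia, `N`. The other product is a diene, `C=[CH:7][C:2](=C)N`, whose new C2-C7 bond joins the two carbon-carbon double bonds; C2 now bears one amino group and C7 one hydrogen.

Electronic energies in the gas phase, barriers from the separated molecules; both levels on geometries from B3LYP-D3(BJ)/def2-SVP. From M06-2X/def2-TZVP to ωB97M-V/def2-TZVP this step's barrier goes from 82.0 kcal/mol to 81.5 kcal/mol: by -0.5 kcal/mol. Eight of ten of the 130 steps of its class computed alike show a move between -0.9 kcal/mol and +0.5 kcal/mol, with a median of 0.0 kcal/mol: this step lies inside that span. The class's median move is small, 0.0 kcal/mol, so it is the allowance that counts; take the barrier at M06-2X/def2-TZVP of a next step computed alike and add the median of its class; the barrier at ωB97M-V/def2-TZVP should lie within 0.9 kcal/mol of that: eight of ten or more of the counted steps lay inside. If nothing is added, this step's barrier at M06-2X/def2-TZVP is 0.5 kcal/mol off the one at ωB97M-V/def2-TZVP; the sum with the median, 82.0 kcal/mol, is 0.5 kcal/mol off, within the allowance. This step is one of the 130 steps counted.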